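`CN(C)C(=O)[CH2:4][CH2:6][S@@:8](C)=[O:7]`

The bonds to be made and broken join the named atoms H4, O7, C4, C6 and S8 in the reaction `CN(C)C(=O)[CH2:4][CH2:6][S@@:8](C)=[O:7]>>CN(C)C(=O)[CH:4]=[CH2:6].C[S:8][OH:7]`. As drawn, from left to right, this step is a sulfoxide syn elimination. The reactant `CN(C)C(=O)[CH2:4][CH2:6][S@@:8](C)=[O:7]` is an open-chain sulfoxide: S8 bears a methyl group, O7 and C6, and it is a stereocentre as drawn. C6 is a methylene carbon bonded to S8 and to C4. C4, also a methylene carbon, holds H4 and is bonded to the carbonyl carbon of a dimethylamide group. H4 passes from C4 to O7: H4-O7 forms and H4-C4 breaks. C6-S8 breaks in the same step, which parts the chain into two molecules. C4-C6 rises to a double bond, and S8-O7 drops to a single bond. The alkene `[CH2:6]=[CH:4]C(=O)N(C)C` has its methylene end at C6 and the dimethylamide group on C4. The other product, `C[S:8][OH:7]`, is a sulfenic acid in which S8 bears the methyl group and O7, and O7 bears the former H4. The transition state has the s-cis shape: the oxygen of the carbonyl group on C4 lies on the same side of its bond to C4 as the forming double bond C4-C6. All barriers rest on electronic energies from B3LYP-D3(BJ)/def2-SVP; as its zero a barrier has the reactant at its lowest located minimum; a solvent model enters by single points alone, on the geometries optimised in the gas phase. In the gas phase this step's barrier is 19.0 kcal/mol; in a conductor-like polarizable continuum model of acetonitrile it is 20.4 kcal/mol, and the shift is +1.4 kcal/mol. Looking at all 106 counted steps of this class, eight of ten shifts lie from +0.8 kcal/mol to +3.0 kcal/mol, around a median of +2.0 kcal/mol; this step, itself counted, lies within that span. Should a further step of the class come up, the class's rule gives that step's barrier in the conductor-like model of acetonitrile as the one in the gas phase plus 2.0 kcal/mol, plus or minus 1.2 kcal/mol, the span's greatest distance from the median; the margin is on the shift alone, not on how true the continuum model is; more than half of the median shift is margin here (1.2 kcal/mol of 2.0 kcal/mol): the direction carries to a further step, the size much less so. With this step's own numbers the rule reads 19.0 kcal/mol plus 2.0 kcal/mol, or 21.0 kcal/mol, beside 20.4 kcal/mol computed in the conductor-like model of acetonitrile, so that 0.6 kcal/mol lies between the two, inside the margin; without the 2.0 kcal/mol of the rule the gap is 1.4 kcal/mol. A basis as small as def2-SVP describes oxidised sulfur poorly. This step's gas-phase barrier is better taken from ωB97M-V/def2-TZVP, which on the same geometries gives 28.3 kcal/mol.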